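`COCCC[S:8]C.C[C:6](=[O:5])[O:4][OH:3]`

Notes to self on what "the barrier" means for this step. S8 carries a methyl group and a three-carbon chain that ends in a methyl ether. In the peracid, C6 carries a methyl group, the carbonyl oxygen O5 and the peroxide oxygen O4, while O3 is the outer peroxide oxygen and bears H3.

The step as drawn: `COCCC[S:8]C.C[C:6](=[O:5])[O:4][OH:3]>>COCCC[S@:8](C)=[O:3].C[C:6]([OH:5])=[O:4]`.

Reading the two sides, S8-O3 forms, O3-O4 breaks, O3-H3 breaks and H3-O5 forms. C6-O5 drops to a single bond and O4-C6 rises to a double bond.

The step drawn here, read from left to right, is an oxidation of a sulfide or thiophene at sulfur by a peracid. The barrier is computed for the neutral sulfide and the neutral peracid in the gas phase, so it gives no rate, and this step alone does not show how a sulfide compares with its sulfoxide.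

From the structures one would expect S8 to behave as an ordinary, fairly nucleophilic dialkyl sulfide. The forecaster judged the ether oxygen too remote to change the numbers much. The forecaster reasoned that the methyl group on C6 would make the peracid a slightly less reactive oxygen donor. It also reasoned that the proton passing to O5 in the same saddle point would ease the climb. The forecaster argued that a very weak oxygen-oxygen single bond would give way to a strong, polar sulfur-oxygen bond, and that one oxygen-hydrogen bond would simply be swapped for another. It concluded that the step should be strongly exothermic and essentially irreversible.

Now the numbers. Unless something else is named, an energy here is an electronic energy at ωB97M-V/def2-TZVP on geometries from B3LYP-D3(BJ)/def2-SVP in the gas phase and a barrier is counted from the separated molecules. The calculation finds a 14.6 kcal/mol barrier at ωB97M-V/def2-TZVP//B3LYP-D3(BJ)/def2-SVP in the gas phase, in electronic energy, above the separated molecules. The blind forecast of 13.0 kcal/mol for the barrier in electronic energy above the separated molecules at ωB97M-V/def2-TZVP//B3LYP-D3(BJ)/def2-SVP in the gas phase proved 1.6 kcal/mol too low, which counts as a hit.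

Next question: where does the count start? The complex of the two partners is a zero of its own, and from it the step has a 17.7 kcal/mol barrier at ωB97M-V/def2-TZVP//B3LYP-D3(BJ)/def2-SVP in the gas phase, in electronic energy, above the complex of the two partners.

The two zeros can also be set side by side on the level of the geometries. Counted from the complex of the two partners the barrier in electronic energy at B3LYP-D3(BJ)/def2-SVP in the gas phase is 7.4 kcal/mol higher than counted from the separated molecules. The depth of the complex is no sharp number here: in a double-zeta basis close partners borrow each other's basis functions, and that lowers both the complex and the transition state by a few kcal/mol against the separated molecules.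

Now the level, with the structures left alone. One set of structures, the saddle point and the minima on both sides as optimised at B3LYP-D3(BJ)/def2-SVP, gives a barrier in electronic energy above the separated molecules in the gas phase of 2.0 kcal/mol at B3LYP-D3(BJ)/def2-SVP, 4.3 kcal/mol at B3LYP-D3(BJ)/def2-TZVP, 15.4 kcal/mol at M06-2X/6-31G(d), 12.3 kcal/mol at ωB97X-D/6-311+G(d,p) and 14.6 kcal/mol at ωB97M-V/def2-TZVP. Same functional, new basis: set against B3LYP-D3(BJ)/def2-SVP, B3LYP-D3(BJ)/def2-TZVP//B3LYP-D3(BJ)/def2-SVP raises the barrier, counted from the separated molecules, by 2.3 kcal/mol; both barriers are in electronic energy in the gas phase. With a change of functional and basis, set against B3LYP-D3(BJ)/def2-SVP, ωB97X-D/6-311+G(d,p)//B3LYP-D3(BJ)/def2-SVP raises the barrier, counted from the separated molecules, by 10.3 kcal/mol; both barriers are in electronic energy in the gas phase. Likewise, set against B3LYP-D3(BJ)/def2-SVP, M06-2X/6-31G(d)//B3LYP-D3(BJ)/def2-SVP raises the barrier, counted from the separated molecules, by 13.4 kcal/mol; both barriers are in electronic energy in the gas phase.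

Continuum solvent comes last, one model at a time. At B3LYP-D3(BJ)/def2-SVP, in electronic energy, a conductor-like polarizable continuum model of acetonitrile in place of the gas phase moves the barrier, counted from the separated molecules, by 0.4 kcal/mol: the two values count as about the same. At B3LYP-D3(BJ)/def2-SVP, in electronic energy, the SMD (solvation model based on density) continuum model of acetonitrile in place of the gas phase raises the barrier, counted from the separated molecules, by 1.1 kcal/mol. The second solvent goes through the same two models. At B3LYP-D3(BJ)/def2-SVP, in electronic energy, a conductor-like polarizable continuum model of toluene in place of the gas phase moves the barrier, counted from the separated molecules, by 0.1 kcal/mol: the two values count as about the same. At B3LYP-D3(BJ)/def2-SVP, in electronic energy, the SMD (solvation model based on density) continuum model of toluene in place of the gas phase raises the barrier, counted from the separated molecules, by 1.3 kcal/mol.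

That leaves where the step leads. The step has a -56.4 kcal/mol reaction energy at ωB97M-V/def2-TZVP//B3LYP-D3(BJ)/def2-SVP in the gas phase, in electronic energy, between the minima at the two ends of the path. The same minima give a -47.8 kcal/mol reaction energy at B3LYP-D3(BJ)/def2-SVP in the gas phase, in electronic energy, between the minima at the two ends of the path. The separate molecules give a -43.6 kcal/mol reaction energy at ωB97M-V/def2-TZVP//B3LYP-D3(BJ)/def2-SVP in the gas phase, in electronic energy, between the separate, relaxed molecules of the two sides. On the end point: the blind forecast of -55.0 kcal/mol for the reaction energy in electronic energy between the separate, relaxed molecules of the two sides at ωB97M-V/def2-TZVP//B3LYP-D3(BJ)/def2-SVP in the gas phase proved 11.4 kcal/mol too low.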